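In `COC[C:9]#[C:5][CH2:1][O:2][S:6]C>>COC[C:9](=[C:5]=[CH2:1])[S@:6](C)=[O:2]`, which bonds have to be made and which have to be broken? C9-S6 is the new bond, and C1-O2 breaks. The step drawn here, read from left to right, is a [2,3]-sigmatropic rearrangement of a propargylic sulfenate to an allenyl sulfoxide. The drawn structures differ in other bonds too. C5-C1 gains double-bond character, O2-S6 gains double-bond character, and C9-C5 is a triple bond in the reactant and a double bond in the product. The methoxymethyl group stays on C9 and the methyl group stays on S6.

A sceptic asks next what a barrier for this step can mean, since a barrier is always a barrier at some level. So what was actually done? The saddle point, where the reacting atoms form a ring of five atoms, and the minima on both sides were optimised at B3LYP-D3(BJ)/def2-SVP. Every other level here is a single point on those geometries. That leaves open questions. How high is the barrier at each level? Where does the product lie against the reactant? How far does each barrier stand from the value at the level of the geometries?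

Any answer needs a convention: unless the sentence names something else, read every energy as electronic energy at B3LYP-D3(BJ)/def2-SVP in the gas phase and every barrier as measured from the reactant at its lowest located minimum. The level of the geometries yields a 21.8 kcal/mol barrier in electronic energy above the reactant at its lowest located minimum at B3LYP-D3(BJ)/def2-SVP in the gas phase. Is that number the whole story for this saddle point? A second functional has to be asked, and the calculation brings a 25.8 kcal/mol barrier in electronic energy above the reactant at its lowest located minimum at M06-2X/6-311+G(d,p)//B3LYP-D3(BJ)/def2-SVP in the gas phase. With that same functional and another basis set, the saddle point comes out with a 23.3 kcal/mol barrier in electronic energy above the reactant at its lowest located minimum at M06-2X/def2-TZVP//B3LYP-D3(BJ)/def2-SVP in the gas phase. A third functional on that basis set yields a 21.5 kcal/mol barrier in electronic energy above the reactant at its lowest located minimum at ωB97X-D/def2-TZVP//B3LYP-D3(BJ)/def2-SVP in the gas phase.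

Now the far end of the path: which sign does each level put on the step? The level of the geometries has a reaction energy of 4.6 kcal/mol in electronic energy between the reactant and the product, each at its lowest located minimum at B3LYP-D3(BJ)/def2-SVP in the gas phase. The next single point has a reaction energy of 6.8 kcal/mol in electronic energy between the reactant and the product, each at its lowest located minimum at M06-2X/6-311+G(d,p)//B3LYP-D3(BJ)/def2-SVP in the gas phase. Its partner with the other basis set has a reaction energy of -0.8 kcal/mol in electronic energy between the reactant and the product, each at its lowest located minimum at M06-2X/def2-TZVP//B3LYP-D3(BJ)/def2-SVP in the gas phase. The remaining level has a reaction energy of -5.0 kcal/mol in electronic energy between the reactant and the product, each at its lowest located minimum at ωB97X-D/def2-TZVP//B3LYP-D3(BJ)/def2-SVP in the gas phase.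

One question remains, and it concerns the barrier alone: how far does each single point stand from the level of the geometries? Take the levels in the same order. For the first single point, going from B3LYP-D3(BJ)/def2-SVP to M06-2X/6-311+G(d,p)//B3LYP-D3(BJ)/def2-SVP, in electronic energy in the gas phase, raises the barrier, counted from the reactant at its lowest located minimum, by 4.0 kcal/mol. For the second, going from B3LYP-D3(BJ)/def2-SVP to M06-2X/def2-TZVP//B3LYP-D3(BJ)/def2-SVP, in electronic energy in the gas phase, raises the barrier, counted from the reactant at its lowest located minimum, by 1.5 kcal/mol. For the third, going from B3LYP-D3(BJ)/def2-SVP to ωB97X-D/def2-TZVP//B3LYP-D3(BJ)/def2-SVP, in electronic energy in the gas phase, moves the barrier, counted from the reactant at its lowest located minimum, by 0.3 kcal/mol: the two values count as about the same.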